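What could the forecaster see? The structures, the list of bonds that change, the level and the medium. What could it not see? Any number of the calculation. I start where it started, with the step as drawn: `C[C:7](N/[CH:3]=[CH:6]\N)=[C:4](C)[CH3:9]>>C[C:7]1([C:4](C)=[CH2:9])N[CH:3]1[CH2:6]N`.

I read the left side atom by atom. C7 carries a methyl group and a nitrogen, and it is double-bonded to C4. C4 carries two methyl groups, and one of them is C9, which holds H9. The nitrogen on C7 is also bonded to C3. C3 is double-bonded to C6, and C6 carries an amino group.

Now the right side. C7 and C3 are bonded to each other. They share the nitrogen, so C7-C3 closes a three-membered ring. C4 now stands in a new terminal double bond to C9, a methylene end. C6 has become a saturated carbon that keeps its amino group.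

I commit to what must change. C9-H9 breaks. C6-H9 forms. C7-C3 forms. C9-C4 rises to a double bond. C7-C4 drops to a single bond, and C3-C6 drops to a single bond too. The transition state holds a ring of six atoms: C9, C4, C7, C3, C6 and H9.

That is all the forecaster had. It reasoned that the step would follow the pattern of an ene reaction. The forecaster thought the closing three-membered ring would be costly. It reasoned that the nitrogen would lose the conjugation it has in the reactant. The forecaster concluded that the step would be substantially endothermic. It inferred a late transition state from that. It pictured H9 closer to C6 than to C9. It guessed a length for each of these two bonds. The forecaster mistakenly judged the methyl hydrogen to be unactivated, when it is in fact allylic. It thought C6 would be a poor hydrogen acceptor. It expected these costs to push the barrier above that of a normal intramolecular ene reaction, and it guessed a figure for that barrier.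

Now the calculation. The path runs in one stage. I begin with the hydrogen on its old carbon. The path opens with C9-H9 measuring 1.10 Å at the reactant end of the path. Next comes C9-H9 measuring 1.51 Å at the transition state. The forecast of 1.42 Å for C9-H9 was 0.09 Å too short, which counts as a hit.

I turn to the carbon that receives the hydrogen. The optimised structure has C6-H9 measuring 1.32 Å. The forecast of 1.32 Å for C6-H9 was exactly right, which counts as a hit. The path closes with C6-H9 measuring 1.10 Å at the product end of the path.

The ring bond remains. I find C7-C3 measuring 1.99 Å at the transition state, then C7-C3 measuring 1.50 Å at the product end of the path.

What carries the motion? The saddle point has a single imaginary frequency of 1147i cm-1. In that mode, C9-H9 makes up 53% of the stretching of the three forming and breaking bonds in the imaginary mode, and C6-H9 makes up 46% of the stretching of the three forming and breaking bonds in the imaginary mode. The ring bond has its own share: C7-C3 makes up 1% of the stretching of the three forming and breaking bonds in the imaginary mode.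

Now the bonding itself. By bond order is meant the Wiberg bond order in the IAO basis, by charge the IAO charge, at B3LYP-D3(BJ)/def2-SVP. The two new bonds stand at C6-H9 with a bond order of 0.53 at the transition state and C7-C3 with a bond order of 0.39. The bond that breaks shows C9-H9 with a bond order of 0.38. The carbon skeleton shows C9-C4 with a bond order of 1.36, C7-C4 with a bond order of 1.43 and C3-C6 with a bond order of 1.30.

How far has each bond come? For the hydrogen in flight, C6-H9 stands at 57% of its change in bond order, and C9-H9 stands at 60% of its change in bond order. At the transition state, C9-H9 and C6-H9 are about equally far along. For the ring bond, C7-C3 stands at 41% of its change in bond order at the transition state. C6-H9 is further along than C7-C3 at the transition state. On average the three forming and breaking bonds stand at 53% of their change in bond order at the transition state, with a synchronicity of 0.89 at the transition state. The position along the path comes next: the blind forecast that the transition state would be late does not hold: this is a central transition state.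

One glance at the hydrogen itself: it carries 0.13 e on H9 at the reactant end of the path, then 0.14 e on H9 at the transition state.

Last comes the height. Energies are given in electronic energy at M06-2X/def2-TZVP//B3LYP-D3(BJ)/def2-SVP in the gas phase, unless something else is named, and a barrier is counted from the minimum at the reactant end of the path. The calculation gives an 11.9 kcal/mol reaction energy in electronic energy between the minima at the two ends of the path at M06-2X/def2-TZVP//B3LYP-D3(BJ)/def2-SVP in the gas phase. For the step itself I get a 56.6 kcal/mol barrier in electronic energy above the minimum at the reactant end of the path at M06-2X/def2-TZVP//B3LYP-D3(BJ)/def2-SVP in the gas phase. The blind forecast of 42.0 kcal/mol for the barrier in electronic energy above the minimum at the reactant end of the path at M06-2X/def2-TZVP//B3LYP-D3(BJ)/def2-SVP in the gas phase was 14.6 kcal/mol too low.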